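Here is the step I am stuck on, `Oc1c(c([c:9]c(c1)C(=O)O[C@@H]1Cc2c(cccc2)C[C@@H]1OC(=O)c1cc(O)c(c(O)c1)Br)OC[CH:6]=[CH2:4])Br>>Oc1cc(C(O[C@H]2Cc3ccccc3C[C@H]2OC(c2[c:9]3c(c(Br)c(O)c2)OC[CH:6][CH2:4]3)=O)=O)cc(c1Br)O`: how long is the forming bond at the transition state, and how large is the barrier?

Begin with the groups around the labelled atoms. C9 is a ring carbon that bears no hydrogen and carries the radical. Its two ring neighbours bear the allyloxy group and the ester group. C4 is the terminal methylene carbon of the allyl group, and C6 is the inner alkene carbon.

The drawing shows a six-membered ring closure by an aryl radical onto an allyl group.

So which bonds change? C4-C9 forms, and C4-C6 becomes a single bond, which leaves the radical on C6 in the product.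

Now think it through before looking at any numbers. The forecaster reasoned that an aryl radical is highly reactive and should add to an alkene with a small intrinsic cost. It expected an early transition state with a long forming bond. It also expected the tether to twist so that the radical orbital could reach C4, and that twist should add to the barrier. The forecaster thought the ring constraint would make the forming bond slightly shorter than in an intermolecular addition.

Let us turn to the transition state. The optimised structure shows C4-C9 measuring 2.42 Å in the transition state.

The forecast of 2.30 Å for C4-C9 ended up 0.12 Å too short.

The alkene bond deserves a look too: the computation shows C4-C6 of length 1.32 Å at the path's start, then C4-C6 at 1.34 Å at the transition state and C4-C6 at 1.48 Å at the end of the path.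

That brings us to your second question, the energy. Barriers count from the reactant-side minimum, as gas-phase electronic energy.

OrbMol v2 (a neural network potential) provided coordinates and energies.

For this ring closure, the computation gives a barrier that comes to 3.9 kcal/mol. A single starting conformer lies behind the barrier.

The blind guess of 8.0 kcal/mol for the barrier turned out 4.1 kcal/mol too high.

Last comes a reaction energy of -41.8 kcal/mol between the path's two minima. The potential aims to copy ωB97M-V with def2-TZVPD.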